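`CO[c:3]1[cH:7][cH:5]oc(=O)[cH:9]1.CS[C:4]#[C:2]C>>CO[C:3]1=[CH:7][C@H:5]2OC(=O)[C@@H:9]1[C:4](SC)=[C:2]2C`

`CO[c:3]1[cH:7][cH:5]oc(=O)[cH:9]1.C[C:2]#[C:4]C(F)(F)F>>CO[C:3]1=[CH:7][C@H:5]2OC(=O)[C@@H:9]1[C:4](C(F)(F)F)=[C:2]2C`

The two reactions shown share their class: either one, taken from left to right as drawn, is a Diels-Alder reaction of a 2-pyrone with an alkyne.

In the methylthio member and in the trifluoromethyl member alike, the left-hand side holds the same pyrone: a six-membered ring of five carbons and one oxygen, with a carbonyl group on a carbon next to that oxygen and a methoxy group on C3. Its partner in each case is an alkyne with a methyl group on C2. The right-hand side is one bicyclic molecule, a six-membered carbon ring bridged by the former ring oxygen and the carbonyl carbon. Two bonds form, the same two in both members: C9-C4 and C5-C2. No bond breaks. C4-C2, a triple bond on the left-hand side, is a double bond on the right-hand side. C3-C7 rises to a double bond, and C9-C3 and C7-C5 each drop to a single bond. The one group that is changed sits on C4: the methylthio member has a methylthio group there, bound through sulfur, and the trifluoromethyl member has a trifluoromethyl group, bound through carbon. C4 is itself an atom whose bonds change, so the group stands directly on one end of the new C9-C4 bond and of C4-C2. On the left-hand side its carrier is an alkyne carbon, and on the right-hand side a double-bond carbon bonded to C9.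

Gas phase and electronic energy are common to the four reaction energies; a reaction energy is, for both members, the difference between the separate, relaxed molecules of the two sides, left-hand side subtracted from right-hand side; reaction energies are ranked with their signs, the more negative being the lower, and not ranked at 1.0 kcal/mol or less apart; the four numbers rest on the structures optimised at B3LYP-D3(BJ)/def2-SVP.

The methylthio member has a reaction energy of -30.6 kcal/mol at M06-2X/def2-TZVP, the trifluoromethyl member one of -33.7 kcal/mol; the trifluoromethyl member's reaction energy is the lower of the two, by 3.1 kcal/mol.

At ωB97M-V/def2-TZVP the reaction energy of the methylthio member is -36.5 kcal/mol and that of the trifluoromethyl member -39.1 kcal/mol; the difference comes to 2.6 kcal/mol, and the lower value belongs to the trifluoromethyl member.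

Subtracting the methylthio member's reaction energy from the trifluoromethyl member's gives the energy of a formal exchange: the trifluoromethyl member's reaction forwards, the methylthio member's backwards.

The shifts from M06-2X/def2-TZVP to ωB97M-V/def2-TZVP are -5.9 kcal/mol (the methylthio member) and -5.4 kcal/mol (the trifluoromethyl member); that takes the difference from -3.1 kcal/mol to -2.6 kcal/mol: a change of 0.5 kcal/mol.

From 320 reactions of this class 550 pairs were formed and counted: this change of level shifts a reaction energy by 4.8 kcal/mol and the difference within a pair by 0.5 kcal/mol, median sizes; in eight pairs out of ten the difference changes by at most 0.8 kcal/mol; of 435 pairs with a lower member at M06-2X/def2-TZVP, that member is still the lower at ωB97M-V/def2-TZVP in 402, the other one in none, and the call is too close in 33; the pairs counted for the class include this pair.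

In the case of one more pair from this class, take the difference as it stands at M06-2X/def2-TZVP and use that value at ωB97M-V/def2-TZVP: eight pairs out of ten stay within 0.8 kcal/mol; in 402 of the 435 ranked pairs the lower member stays the same; one reaction energy alone shifts by 4.8 kcal/mol in the median, at least double the 0.5 kcal/mol of a difference; what is measured is the change of level, not the error of either level.

In this pair the difference changes by 0.5 kcal/mol, within the rule's 0.8 kcal/mol; at M06-2X/def2-TZVP as at ωB97M-V/def2-TZVP, the lower reaction energy belongs to the trifluoromethyl member.

How often such an estimate holds was counted on some computed cases of the class; for further cases it may hold less often.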